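How high is the barrier for this step, and how far does that number differ from one level of theory to another?

Start with the drawing, `c1ccc(S/[CH:5]=[CH:6]/[CH:1]=[CH2:7])cc1.FC[CH:4]=[O:9]>>FC[C@H:4]1[CH2:7][CH:1]=[CH:6][C@@H:5](Sc2ccccc2)[O:9]1`. One partner holds an open chain of four carbons, C5, C6, C1 and C7. C5 carries a sulfur atom with a phenyl ring on it and is doubly bonded to C6. C7 is a methylene end, doubly bonded to C1, and a single bond joins C6 to C1. The other partner is an aldehyde: C4 is doubly bonded to O9 and carries a hydrogen and a fluoromethyl group.

In the product, C7-C4 is a new bond and C5-O9 is a new bond, so a six-membered ring closes through C4, C7, C1, C6, C5 and O9. C7-C1 drops to a single bond, C6-C5 drops to a single bond, C4-O9 drops to a single bond, and C1-C6 rises to a double bond.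

The step drawn here, read from left to right, is a hetero-Diels-Alder reaction of a diene with a heterodienophile.

The calculation located the saddle point and the minima on both sides at B3LYP-D3(BJ)/def2-SVP. At that saddle point the reacting atoms form a ring of six atoms, and the transition state is endo. Every other level in this answer is a single point on those same geometries.

Three questions are open. How high is the barrier at the level of the geometry? What is the reaction energy there? What do the other levels give on the same structures?

Here the level is B3LYP-D3(BJ)/def2-SVP in the gas phase, energies are told in electronic energy and a barrier is measured from the separated molecules, save where something else is named. The two molecules face a barrier of 10.5 kcal/mol above the separated molecules, in electronic energy at B3LYP-D3(BJ)/def2-SVP in the gas phase. The step as a whole comes with a -28.0 kcal/mol reaction energy between the separate, relaxed molecules of the two sides, in electronic energy at B3LYP-D3(BJ)/def2-SVP in the gas phase.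

Take B3LYP/def2-SVP next, on the same basis set. Here the step has a barrier of 19.2 kcal/mol above the separated molecules, in electronic energy at B3LYP/def2-SVP//B3LYP-D3(BJ)/def2-SVP in the gas phase. Between the two sides lies a -22.1 kcal/mol reaction energy between the separate, relaxed molecules of the two sides, in electronic energy at B3LYP/def2-SVP//B3LYP-D3(BJ)/def2-SVP in the gas phase. And the shift? From B3LYP-D3(BJ)/def2-SVP to B3LYP/def2-SVP//B3LYP-D3(BJ)/def2-SVP the barrier, counted from the separated molecules, rises by 8.7 kcal/mol; both barriers are in electronic energy in the gas phase.

Then comes B3LYP-D3(BJ)/def2-TZVP, on another basis set. The same saddle point now carries a barrier of 15.5 kcal/mol above the separated molecules, in electronic energy at B3LYP-D3(BJ)/def2-TZVP//B3LYP-D3(BJ)/def2-SVP in the gas phase. For the whole step the calculation has a -19.9 kcal/mol reaction energy between the separate, relaxed molecules of the two sides, in electronic energy at B3LYP-D3(BJ)/def2-TZVP//B3LYP-D3(BJ)/def2-SVP in the gas phase. What is the shift here? From B3LYP-D3(BJ)/def2-SVP to B3LYP-D3(BJ)/def2-TZVP//B3LYP-D3(BJ)/def2-SVP the barrier, counted from the separated molecules, rises by 5.0 kcal/mol; both barriers are in electronic energy in the gas phase.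

Two further levels remain, ωB97X-D/def2-TZVP and ωB97M-V/def2-TZVP. The one named first assigns the step a barrier of 18.7 kcal/mol above the separated molecules, in electronic energy at ωB97X-D/def2-TZVP//B3LYP-D3(BJ)/def2-SVP in the gas phase. Its figure for the two sides is a -25.7 kcal/mol reaction energy between the separate, relaxed molecules of the two sides, in electronic energy at ωB97X-D/def2-TZVP//B3LYP-D3(BJ)/def2-SVP in the gas phase. How large is its shift? From B3LYP-D3(BJ)/def2-SVP to ωB97X-D/def2-TZVP//B3LYP-D3(BJ)/def2-SVP the barrier, counted from the separated molecules, rises by 8.2 kcal/mol; both barriers are in electronic energy in the gas phase.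

The remaining level assigns the step a barrier of 17.6 kcal/mol above the separated molecules, in electronic energy at ωB97M-V/def2-TZVP//B3LYP-D3(BJ)/def2-SVP in the gas phase. Its figure for the two sides is a -28.4 kcal/mol reaction energy between the separate, relaxed molecules of the two sides, in electronic energy at ωB97M-V/def2-TZVP//B3LYP-D3(BJ)/def2-SVP in the gas phase. That leaves one shift to state: from B3LYP-D3(BJ)/def2-SVP to ωB97M-V/def2-TZVP//B3LYP-D3(BJ)/def2-SVP the barrier, counted from the separated molecules, rises by 7.1 kcal/mol; both barriers are in electronic energy in the gas phase.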